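A: The forecaster had the drawn step in front of it, `c1([cH:6][cH:5][c:9](N)cc1O)C(=O)/C=C/c1ccc(cc1)-c1ccccc1.[CH3:3]>>[CH3:3][C@@H:5]1[CH:6]=C(C(/C=C/c2ccc(-c3ccccc3)cc2)=O)C(O)=C[C:9]1N`, together with the bonds that change, the level and the medium. It saw no number of the calculation.

B: What does the drawing give anyone?

A: The ring of the substrate has six carbons. C5 carries a hydrogen and sits between C6 and C9, and C9 bears the amino group. The methyl radical brings C3. In the product C5 bears both C3 and that hydrogen, and C9 is drawn as the radical centre. C5-C3 is the new bond. In kind, the step is an addition of a small carbon radical to a carbon of a six-membered aromatic ring.

B: What did the forecaster make of that?

A: The forecaster reasoned that the new carbon-carbon bond should pay for what the ring gives up. The forecaster concluded that the step should release energy and that the transition state should be early. C5 should be only slightly pyramidalized there, and the forming bond should be long.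

B: And the groups on the ring?

A: The forecaster expected the unpaired electron of the adduct to spread over C9, the hydroxyl-bearing carbon and C6. The amino and hydroxyl groups should then stabilize the radical through their lone pairs. The forecaster reasoned that an unsubstituted benzene ring would give a reference barrier. The forecaster argued that this radical stabilization and the dispersion attraction of the large conjugated system should bring the barrier under that reference. The forecaster reasoned that an early transition state should pass on only part of the product stabilization, so the lowering should stay limited.

B: And the forming bond?

A: The forecaster assumed a usual distance for methyl addition to such rings, and it expected the easier addition here to keep C5-C3 close to that.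

B: What kind of numbers do we set beside this?

A: Energies are gas-phase electronic energy, counted from the separate molecules. Both energies and geometries were obtained with the neural network potential OrbMol v2.

B: How high is the climb?

A: This addition has a barrier that comes to 9.0 kcal/mol. The blind guess of 6.5 kcal/mol for the barrier lies 2.5 kcal/mol under the calculated value. The path started from one initial conformer.

B: And the energy of the step as a whole?

A: The step comes with a reaction energy that comes to -14.3 kcal/mol between the isolated, relaxed molecules of both sides.

B: What happens to the ring bonds at C5?

A: The reactant ring has C9-C5 of length 1.40 Å at the start of the path and C5-C6 measuring 1.38 Å at the reactant end of the path. The transition state shows C9-C5 measuring 1.43 Å at the saddle and C5-C6 measuring 1.40 Å in the transition structure. The product has a C9-C5 length of 1.51 Å in the path's last minimum and C5-C6 measuring 1.50 Å at the product end of the path.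

B: And the new bond itself?

A: The product has C5-C3 at 1.55 Å at the path's end. The transition state shows C5-C3 of length 2.16 Å at the saddle. The guess of 2.32 Å for C5-C3 is 0.16 Å longer than the calculated value. The potential was built to copy ωB97M-V with def2-TZVPD. To agree with DFT on similar steps, the energy of the separated reactants was raised by four tenths of a kcal/mol.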